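The question: for the step `C1CCC([C:7]#[N+:3][N-:8][CH:1]=[CH2:5])C1>>C1CCC([C:7]2=[N:3][N:8]=[CH:1][CH2:5]2)C1`, what is meant by "the barrier", and how many numbers can stand under that name for one saddle point?

One bond has to be made, C7-C5, and no bond is drawn as broken outright. The bonds around it change as well: C1-C5 drops to a single bond, N8-C1 rises to a double bond, and C7-N3, drawn triple on the left, is drawn double on the right. The formal charges on N3 and N8 disappear from the drawing, and C5, the end carbon of the vinyl group, becomes attached to C7, the carbon that carries the cyclopentyl ring. The product as drawn holds a new five-membered ring with two neighbouring nitrogens in it.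

The step drawn here, read from left to right, is a 1,5-electrocyclisation of an N-vinyl nitrile imine.

Two things are open. How high does the saddle point between these two structures lie? And once the geometries are fixed, how much of that height depends on the method that supplies the energy?

An answer starts by naming what is counted: energies are given in electronic energy at ωB97M-V/def2-TZVP//B3LYP-D3(BJ)/def2-SVP in the gas phase, unless something else is named, and a barrier is counted from the minimum at the reactant end of the path. On that footing, the step has a barrier of 15.0 kcal/mol in electronic energy above the minimum at the reactant end of the path at ωB97M-V/def2-TZVP//B3LYP-D3(BJ)/def2-SVP in the gas phase.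

The saddle point stays one and the same structure in what comes next; the method that supplies the energy is all that is exchanged. On the geometries optimised at B3LYP-D3(BJ)/def2-SVP, the saddle point's and those of the minima on both sides, the barrier in electronic energy above the minimum at the reactant end of the path in the gas phase comes to 18.8 kcal/mol at B3LYP-D3(BJ)/def2-SVP, 17.8 kcal/mol at M06-2X/6-311+G(d,p), 18.7 kcal/mol at M06-2X/def2-TZVP, 17.4 kcal/mol at ωB97X-D/def2-TZVP and 15.0 kcal/mol at ωB97M-V/def2-TZVP.

Each exchange can also be read against the method of the geometries. To begin with, in electronic energy in the gas phase, the change from B3LYP-D3(BJ)/def2-SVP to M06-2X/6-311+G(d,p)//B3LYP-D3(BJ)/def2-SVP moves the barrier, counted from the minimum at the reactant end of the path, by 1.0 kcal/mol, which counts as about the same. Next, in electronic energy in the gas phase, the change from B3LYP-D3(BJ)/def2-SVP to M06-2X/def2-TZVP//B3LYP-D3(BJ)/def2-SVP moves the barrier, counted from the minimum at the reactant end of the path, by 0.1 kcal/mol, which counts as about the same. Third, in electronic energy in the gas phase, the change from B3LYP-D3(BJ)/def2-SVP to ωB97X-D/def2-TZVP//B3LYP-D3(BJ)/def2-SVP lowers the barrier, counted from the minimum at the reactant end of the path, by 1.4 kcal/mol.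

Beyond the saddle point the path runs on to the product `C1=NN=C(C2CCCC2)C1`. The calculation finds a reaction energy in electronic energy between the minima at the two ends of the path at B3LYP-D3(BJ)/def2-SVP in the gas phase that comes to -36.6 kcal/mol. The step ends with a reaction energy in electronic energy between the minima at the two ends of the path at ωB97M-V/def2-TZVP//B3LYP-D3(BJ)/def2-SVP in the gas phase that comes to -47.6 kcal/mol.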